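Which bonds change in `CN(C)C(=O)C[CH2:1][N+:3]#[C-:2]>>CN(C)C(=O)C[CH2:1][C:2]#[N:3]`, and what margin does its barrier call for on a further reaction of the same class? The step drawn here, read from left to right, is a rearrangement of an isocyanide to a nitrile.

The reacting atoms are C1, C2 and N3, and they sit at one end of a short open chain. C1 is a methylene carbon, bonded to two hydrogens, to a second methylene carbon and to N3. That second methylene carbon is bonded in turn to the carbonyl carbon of a dimethylamide group, whose nitrogen bears two methyl groups. The carbonyl carbon stands two bonds from C1 and three from N3. N3 carries a formal positive charge and has two partners: C1, and C2 through a triple bond. C2 carries a formal negative charge and is bonded to N3 alone: it is the end atom of the isocyanide group, with no hydrogen on it. The two charges cancel, and the molecule as a whole is neutral.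

Two bonds change in this step. C1-C2 forms, between the methylene carbon and the carbon atom at the end of the chain. C1-N3 breaks, between the same methylene carbon and the nitrogen atom. The triple bond joining C2 and N3 is drawn in both structures. C1 keeps its two hydrogens and its bond to the second methylene carbon, and the dimethylamide group stays as drawn. Neither structure holds a ring. Reactant and product hold the same atoms in the same numbers, so the two are isomers. New in the product is a cyano group attached through its carbon: C2 now bears C1 and N3, N3 bears C2 alone at the end of the chain, and both atoms are free of formal charge.

B3LYP-D3(BJ)/def2-SVP for energies, geometries and harmonic frequencies alike, an ideal gas at 298.15 K and 1 atm; in this class one molecule passes through the saddle point, and barriers count from the reactant at its lowest located minimum. Added here are the changes in zero-point energy and thermal enthalpy and the entropy term, which is minus the temperature times the change in entropy. The barrier goes from 43.7 kcal/mol in electronic energy to 41.6 kcal/mol in free energy: by -2.1 kcal/mol. By itself the entropy term is -0.2 kcal/mol: on one molecule's way to the saddle point, translation and nearly all rotation stay as they were. 192 reactions counted for the class: a median correction of -1.5 kcal/mol, four in five between -1.9 kcal/mol and -1.3 kcal/mol; here it lies under that range. Taking 1.5 kcal/mol off the electronic barrier of each of these reactions gave the one in free energy to within 0.4 kcal/mol in at least four cases in five: the margin to keep. Here: 42.2 kcal/mol with the median correction, 41.6 kcal/mol by the calculation: 0.6 kcal/mol apart, outside the margin.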